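Which bonds are made and broken in the step `CO[c:8]1[cH:3][cH:5]oc(=O)[cH:6]1.C[C:2]#[C:9]C>>CO[C:8]1=[CH:3][C@H:5]2OC(=O)[C@@H:6]1[C:2](C)=[C:9]2C`, and where does this step stand in its class?

As drawn, from left to right, this step is a Diels-Alder reaction of a 2-pyrone with an alkyne.

Two bonds have to be made, C6-C2 and C5-C9, and no bond between two atoms breaks outright. C6-C8 drops to a single bond, C3-C5 drops to a single bond, and C8-C3 rises to a double bond. C2-C9 drops from a triple to a double bond. On the left stands the pyrone `CO[c:8]1[cH:3][cH:5]oc(=O)[cH:6]1`, a six-membered lactone ring with a methoxy group. The methoxy group stands on C8, the carbon between C3 and C6, and each of C3, C5 and C6 bears one hydrogen. C5 is bonded to the ring oxygen, and C6 to the carbonyl carbon. Beside the pyrone stands the alkyne `C[C:2]#[C:9]C`, whose carbons C2 and C9 each carry a methyl group. On the right stands one molecule, `CO[C:8]1=[CH:3][C@H:5]2OC(=O)[C@@H:6]1[C:2](C)=[C:9]2C`, a bicyclic lactone with C5 and C6 as its bridgeheads. Three bridges of two atoms each link them: C3 with C8, C9 with C2, and the ring oxygen with the carbonyl carbon. C5 and C6 are both drawn with a defined configuration.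

Only the level of the energy changes: the geometries are those of B3LYP-D3(BJ)/def2-SVP; reaction energies are differences between the separate, relaxed molecules of the two sides; the energies are electronic, in the gas phase. From B3LYP/def2-SVP to B3LYP-D3(BJ)/def2-SVP this step's reaction energy goes from -23.1 kcal/mol to -32.2 kcal/mol: a shift of -9.1 kcal/mol. For this class (389 counted steps), the shift has a median of -9.0 kcal/mol, eight of ten from -10.6 kcal/mol to -7.8 kcal/mol; this step, one of those counted, lies inside that span. As to a further step of the class, the class's rule gives its reaction energy at B3LYP-D3(BJ)/def2-SVP as the one at B3LYP/def2-SVP less 9.0 kcal/mol, usually to within 1.6 kcal/mol, as far as that span reaches from the median; what the margin covers is the shift's spread among the counted steps, not the error of either level. Applied to this step, the rule turns -23.1 kcal/mol into -32.1 kcal/mol (less 9.0 kcal/mol), against -32.2 kcal/mol at B3LYP-D3(BJ)/def2-SVP, 0.1 kcal/mol away, inside the margin.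

How often such an estimate holds was counted on some computed cases of the class; for further cases it may hold less often.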